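What has to happen to the bonds in this reaction, `C/[C:8](=[CH:7]/[CH:4]=[N:2]/C1CC1)[O:1][SiH:3](C)C>>C[C:8](/[CH:7]=[CH:4]\[N:2](C1CC1)[SiH:3](C)C)=[O:1]`, and how large is its barrier?

N2-Si3 has to form and O1-Si3 has to break. The step drawn here, read from left to right, is a 1,5-shift of a silyl group from oxygen to nitrogen. Let us go through the reactant slowly, as it is drawn. It is a silyl enol ether joined to an imine, and the atoms that matter make one open chain of five: O1, C8, C7, C4, N2. O1 is the oxygen of the enol ether, with single bonds to C8 and to Si3. Si3 bears one hydrogen and two methyl groups, and all three stay on silicon through the step. C8 carries a methyl group and is double-bonded to C7. C7 bears one hydrogen and has a single bond to C4. C4 also bears one hydrogen and is double-bonded to N2, the imine nitrogen. N2 carries a cyclopropyl group, and in the reactant it has no bond to silicon. Both molecules are neutral, with no formal charge on any atom, and they are isomers of each other.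

The silyl group changes its partner, and the bonds of the chain change with it. C4-C7 rises to a double bond. C8-O1 rises to a double bond. N2-C4 drops to a single bond. C7-C8 drops to a single bond. The methyl group on C8, the hydrogens on C4 and C7 and the cyclopropyl group all stay on the atoms that bore them in the reactant.

What is new in the product is a ketone at C8, with O1 as its carbonyl oxygen, a carbon-carbon double bond between C7 and C4, and a nitrogen N2 that now bears Si3, the cyclopropyl group and C4.

In this class one molecule passes through the saddle point; level, geometries and harmonic frequencies: B3LYP-D3(BJ)/def2-SVP; an ideal gas, 298.15 K, 1 atm; barriers count from the reactant at its lowest located minimum. The Gibbs free energy of activation is the electronic barrier plus the changes in zero-point energy and thermal enthalpy, plus the entropy term, which is minus the temperature times the change in entropy. In electronic energy 5.7 kcal/mol, in free energy 7.4 kcal/mol: this reaction's correction comes to +1.7 kcal/mol. By itself the entropy term is +1.9 kcal/mol: on one molecule's way to the saddle point, translation and nearly all rotation stay as they were. 46 reactions of the class are counted: their median correction is +2.3 kcal/mol, and four of five run from +1.7 kcal/mol to +3.6 kcal/mol; here it lies at the lower end of that range. For a further reaction of the class: its electronic barrier plus 2.3 kcal/mol, margin 1.3 kcal/mol: enough in at least four of five counted reactions. Here: 5.7 kcal/mol plus 2.3 kcal/mol makes 8.0 kcal/mol, against 7.4 kcal/mol computed: 0.6 kcal/mol apart, inside the margin.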